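Step to remember: `COc1cccc([C:2]([O:1][CH2:5][CH:7]=[CH2:8])=[CH2:3])c1>>COc1cccc([C:2](=[O:1])[CH2:3][CH2:8][CH:7]=[CH2:5])c1`.

On seeing these structures the forecaster reasoned that O1, C2, C3, C8, C7 and C5 would reorganise through one cyclic transition state. As drawn, from left to right, this step is a Claisen-type [3,3]-sigmatropic rearrangement of an allyl vinyl or allyl aryl ether, sulfide or amine.

Reading the drawing slowly: O1 links C2 to C5, and C2 also bears the aryl ring, whose methoxy group stands in the meta position. C2 is double-bonded to C3 at one end of the chain of six atoms, and C7 is double-bonded to C8 at the other. O1-C5 breaks and C3-C8 forms. C2-O1 rises to a double bond and C5-C7 rises to a double bond, while C3-C2 and C7-C8 each drop to a single bond.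

The forecaster argued from the substituents. It reasoned that the aryl group on C2 would stabilise the developing carbonyl during the loosening of the carbon-oxygen bond. It also thought the same group would stabilise the partial negative charge on the oxygen-bearing fragment. The aryl group should stabilise the reactant somewhat as well, but the forecaster judged that the net effect would be a barrier somewhat below that of the bare allyl vinyl ether. The forecaster reasoned that bond breaking would run ahead of bond making, since charge separation with a stabilised fragment should cost less. The forecaster thought the unsubstituted allyl fragment would give no extra stabilisation to cationic character at C5 or C8. It concluded that the step would stay concerted and would avoid a strongly dissociative course. The breaking bond should be clearly stretched at the transition state, and the forming bond should still be long. The forecaster judged that the transition state would sit roughly midway between the two ends of the path.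

Now the calculation, geometry to begin with. At the saddle point the six atoms form a ring in a chair shape. The breaking bond starts as O1-C5 at 1.43 Å at the reactant end of the path. Next comes O1-C5 at 1.87 Å at the transition state. The forecast of 1.95 Å for O1-C5 turned out 0.08 Å too long, which counts as a hit.

Across the ring, the new bond ends as C3-C8 at 1.55 Å at the product end of the path. The geometry in between has C3-C8 at 2.31 Å at the transition state. The forecast of 2.30 Å for C3-C8 turned out 0.01 Å too short, which counts as a hit.

Now the energy. The setting, unless another is named: electronic energy, ωB97M-V/def2-TZVP//B3LYP-D3(BJ)/def2-SVP, the gas phase, with a barrier measured from the minimum at the reactant end of the path. The path runs in one stage. The overall step comes to a -22.3 kcal/mol reaction energy in electronic energy between the minima at the two ends of the path at ωB97M-V/def2-TZVP//B3LYP-D3(BJ)/def2-SVP in the gas phase. For the climb, the calculation gives a barrier that comes to 27.2 kcal/mol in electronic energy above the minimum at the reactant end of the path at ωB97M-V/def2-TZVP//B3LYP-D3(BJ)/def2-SVP in the gas phase. The blind forecast of 26.0 kcal/mol for the barrier in electronic energy above the minimum at the reactant end of the path at ωB97M-V/def2-TZVP//B3LYP-D3(BJ)/def2-SVP in the gas phase turned out 1.2 kcal/mol too low, which counts as a hit.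

How far have the bonds come at the top of that climb? The bond orders are of Wiberg's kind, in the IAO basis and the charges are IAO charges, at B3LYP-D3(BJ)/def2-SVP. The two bonds that break and form appear as O1-C5 with a bond order of 0.48 at the transition state and C3-C8 with a bond order of 0.33. Around the ring, the new double bonds stand as C2-O1 with a bond order of 1.31 and C5-C7 with a bond order of 1.35. The old double bonds stand as C3-C2 with a bond order of 1.47 and C7-C8 with a bond order of 1.55. As a share of the whole change, O1-C5 stands at 48% of its change in bond order, and C3-C8 stands at 33% of its change in bond order. On average the two forming and breaking bonds stand at 41% of their change in bond order. The blind forecast that the transition state would be central holds: this is a central transition state.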